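`C/[N:7]=[N+:1](\C)[N-:9]c1ccccc1.Br[C:5]#[CH:3]>>C[N:7]1[N:1](C)[N:9](c2ccccc2)[CH:3]=[C:5]1Br`

`CN(C)C(=O)[N-:9]/[N+:1](C)=[N:7]/C.Br[C:5]#[CH:3]>>CN(C)C(=O)[N:9]1[N:1](C)[N:7](C)[C:5](Br)=[CH:3]1`

The pair shown is made of two reactions of a single class: from left to right as drawn, a 1,3-dipolar cycloaddition of an azimine to an alkyne each time.

One group is swapped between the two structures: N9 carries a phenyl group in the phenyl member and a dimethylcarbamoyl group in the dimethylcarbamoyl member. Left-hand side of each reaction: two molecules. One is the azimine, the open chain N7-N1-N9 with a double bond between N7 and N1, a formal plus charge on N1 and a formal minus charge on N9; methyl groups stand on N7 and N1. The other is bromoethyne, with bromine on C5, hydrogen on C3 and a triple bond between those two carbons. Right-hand side: one molecule, a ring of five atoms, with N7, N1, N9, C3 and C5 in that sequence around it. Two bonds form, the same in both members: N7-C5 and N9-C3. N7-N1 drops to a single bond. C5-C3 stands as a triple bond on the left-hand side and as a double bond on the right-hand side. The formal charges on N1 and N9 are gone. The swapped group sits directly on N9, an atom whose bonds change: at the end of the open chain on the left-hand side, and on the ring atom bonded to C3 and N1 on the right-hand side. Its point of attachment is a ring carbon in the phenyl member and the carbonyl carbon in the dimethylcarbamoyl member.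

Only the medium changes; the reaction energies stay electronic and at B3LYP-D3(BJ)/def2-SVP; in the solvent model no structure is relaxed again: reactants and products stand as optimised in the gas phase; lower means more negative or less positive, and a lower member is named only where the two differ by more than 1.0 kcal/mol; a reaction energy is, for both members, the difference between the separate, relaxed molecules of the two sides, left-hand side subtracted from right-hand side.

The phenyl member has a reaction energy of -71.4 kcal/mol in the gas phase, the dimethylcarbamoyl member one of -63.1 kcal/mol; the phenyl member's reaction energy is the lower of the two, by 8.3 kcal/mol.

In a conductor-like polarizable continuum model of toluene the phenyl member shows a reaction energy of -67.1 kcal/mol, the dimethylcarbamoyl member one of -60.5 kcal/mol; the phenyl member's reaction energy is the lower of the two, by 6.6 kcal/mol.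

The dimethylcarbamoyl member's reaction energy less the phenyl member's equals the energy of an exchange on paper, in which the dimethylcarbamoyl member's reaction runs forwards and the phenyl member's backwards.

From the gas phase to the conductor-like model of toluene, +4.3 kcal/mol is the shift of the phenyl member's reaction energy and +2.6 kcal/mol that of the dimethylcarbamoyl member's: the difference goes from +8.3 kcal/mol to +6.6 kcal/mol, a change of 1.7 kcal/mol.

The count for this class covers 570 pairs built from 377 reactions: one reaction energy shifts by 3.7 kcal/mol and a pair's difference by 0.8 kcal/mol (median sizes); in eight pairs out of ten the difference changes by 1.7 kcal/mol at most; a lower member can be named in the gas phase in 447 pairs: in the conductor-like model of toluene the same member is lower in 423, the other in none, and the call is too close in 24; that count includes this pair.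

For one more pair from the class, the difference in the conductor-like model of toluene can be put equal to the one in the gas phase, a rule that is off by 1.7 kcal/mol or less eight times out of ten; the lower member stays the lower in 423 of 447 pairs that can be ranked; one reaction energy alone shifts by 3.7 kcal/mol in the median, at least double the 0.8 kcal/mol of a difference; the 1.7 kcal/mol reflects how the differences scatter, not how accurate the continuum model is.

Held against that rule, this pair's difference changes by 1.7 kcal/mol, within the rule's 1.7 kcal/mol; and the phenyl member keeps the lower reaction energy from the gas phase to the conductor-like model of toluene.

How often such an estimate holds was counted on some computed cases of the class; for further cases it may hold less often.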